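How much of the new bond stands at the top of the climb in `Cl[C:4]([CH+]/[CH:2]=[CH:6]/[Cl:7])=[CH2:3]>>Cl[C+:4]1C=[CH:2][C@@H:6]([Cl:7])[CH2:3]1`? As drawn, from left to right, this step is a 4 pi electrocyclic ring closure of a pentadienyl cation.

Start with the drawing. The open chain has five carbons in a row: C3, C4, an unlabelled carbon that carries the formal positive charge, C2 and C6. One chlorine sits on C4 and Cl7 sits on C6, so each end of the chain has a halogen close by. The product is a five-membered ring. One bond has to form, C3-C6, joining the methylene end to the carbon that holds Cl7. As drawn, no bond breaks. C3-C4 drops to a single bond, and C2-C6 drops to a single bond. The ring double bond then runs from C2 to the unlabelled carbon, and the formal charge stands on C4, beside its chlorine.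

That leaves several things open. Do the two chain ends start out with different charges, and what happens to those charges as the ends approach? How close are C3 and C6 at the transition state, and how much bond is there by then? What becomes of C6-Cl7, drawn single on both sides? How high is the climb, and where does the step end?

By bond order is meant the Wiberg bond order in the IAO basis, by charge the IAO charge, at B3LYP-D3(BJ)/def2-SVP. For the two chain ends, the calculation starts with -0.17 e on C3 at the reactant end of the path and -0.03 e on C6. As the ends close in, they carry -0.20 e on C3 at the transition state and -0.06 e on C6.

Now the gap between the ends: the optimised structure has C3-C6 measuring 2.32 Å, against C3-C6 measuring 1.54 Å at the product end of the path. The new bond carries a C3-C6 bond order of 0.32 at the transition state, and C3-C6 has covered 27% of the way to its product bond order. For the bonds around it, C6-Cl7 included, the same structure shows a C3-C4 bond order of 1.45, a C2-C6 bond order of 1.30 and a C6-Cl7 bond order of 1.23. The transition state is early. The path has a single stage.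

That leaves the energy. Energies are given in electronic energy at ωB97M-V/def2-TZVP//B3LYP-D3(BJ)/def2-SVP in the gas phase, unless something else is named, and a barrier is counted from the reactant at its lowest located minimum. The climb to the transition state comes out as a barrier in electronic energy above the reactant at its lowest located minimum at ωB97M-V/def2-TZVP//B3LYP-D3(BJ)/def2-SVP in the gas phase that comes to 11.8 kcal/mol. The closed ring then stands at the end of the step, with a -18.2 kcal/mol reaction energy in electronic energy between the separate, relaxed molecules of the two sides at ωB97M-V/def2-TZVP//B3LYP-D3(BJ)/def2-SVP in the gas phase.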